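Where along its path does the saddle point of this step lie, and how does that stand among the other steps of its class?

Let us begin at the reactant end of the path, before any bond has started to change, and write out the whole reaction: `C[C:4](=[CH2:1])[CH-:8][N+:3](c1c(F)c(F)c(F)c(F)c1F)=[CH2:9]>>C[C:4]1=[CH:8][N:3](c2c(F)c(F)c(F)c(F)c2F)[CH2:9][CH2:1]1`.

The step drawn here, read from left to right, is a 1,5-electrocyclisation of a C-vinyl azomethine ylide.

Take the reactant, `[CH2:1]=[C:4](C)[CH-:8][N+:3](=[CH2:9])c1c(F)c(F)c(F)c(F)c1F`, atom by atom, and you will see what those words refer to. Its reacting part is an open chain of five atoms, running C1, C4, C8, N3, C9. C1 is a methylene end, joined by a double bond to C4. C4 carries a methyl group and is joined by a single bond to C8. C8 carries one hydrogen and the formal negative charge. N3 carries the formal positive charge and the pentafluorophenyl group, and it is joined by a double bond to C9. C9 is the other methylene end. Read against the class name, C1 and C4 form the vinyl part, attached at the carbon C8, while C8, N3 and C9 form the azomethine ylide part.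

Now ask what has to change to get from this chain to the product, `C[C:4]1=[CH:8][N:3](c2c(F)c(F)c(F)c(F)c2F)[CH2:9][CH2:1]1`. That product is a five-membered ring with one nitrogen and four carbons. The two ends of the chain have to meet: the new bond C9-C1 forms and closes the ring. As drawn, no bond breaks. In the same step C4-C1 drops to a single bond, C8-C4 rises to a double bond, and N3-C9 drops to a single bond. The formal charges on C8 and N3 are gone, and the product is drawn neutral.

Next, look at what sits on and beside the reacting atoms. C1 and C9, the two atoms of the new bond, each bear two hydrogens and no other group. Beside C1 stands C4 with its methyl group. Beside C9 stands N3 with its pentafluorophenyl group, a benzene ring with fluorine on each of its five free carbons. C8, between C4 and N3, keeps its single hydrogen. Going round the product, the ring runs N3, C8, C4, C1, C9 and back to N3, with its double bond between C8 and C4, the methyl group on C4 and the pentafluorophenyl group on N3.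

How far a bond has come means the share that it has made of its change in Wiberg bond order between the path's two ends; energies are electronic, at B3LYP-D3(BJ)/def2-SVP, in the gas phase, counted from the minimum at the reactant end of the path. The barrier comes to 8.2 kcal/mol, the reaction energy to -48.2 kcal/mol. The saddle point has C9-C1 at 2.55 Å (bond order 0.41). At the saddle point the forming bond has come 29% of its way; its class, 104 steps computed alike, has a median of 31%, with eight of ten from 30% to 33%: this step lies at the lower edge of that span, within a point of its end. These steps split at their median reaction energy, -41.0 kcal/mol: the more downhill half has its saddle points at a median of 31%, the other half at 32%: within a point of each other: in this class the two halves do not part; this step is of the more downhill half. Beside two other classes computed alike, from the most downhill on, each with its median reaction energy and the median of how far the bonds have come at its saddle points: this step's own class, 104 steps: -41.0 kcal/mol, 31%; 617 steps of the kind a hetero-Diels-Alder reaction of a diene with a heterodienophile: -15.4 kcal/mol, 43%; 421 steps of the kind an azide-tetrazole ring closure: +1.0 kcal/mol, 36%. On a next step of this step's class allow for 2 points to either side of the class's median: eight of ten or more of its steps lie within that. At the more reliable ωB97M-V/def2-TZVP the median reaction energy for the azide-tetrazole ring closure would be about -5 kcal/mol in place of +1.0 kcal/mol, so over half of the steps counted for it are downhill, not uphill.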